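Here is the step you asked about: `[CoH:5]<-1(<-[C-]#[O+])(<-[CH2:3]=[CH:1]1Cc1c(n2c(nc(c2)C(=O)c2ccccc2)nc1OC)CC)(<-[C-:2]#[O+])<-[C-]#[O+]>>[Co:5](<-[C-]#[O+])([C@H:1](Cc1c(OC)nc2nc(C(c3ccccc3)=O)cn2c1CC)[CH3:3])(<-[C-]#[O+])<-[C-:2]#[O+]`. C3-H5 forms, and Co5-H5 and Co5-C3 pass into an agostic contact. As drawn, the step is an insertion of an alkene into a cobalt-hydrogen bond that gives the branched alkyl. Now read the drawing from the metal outward. The ligands on Co5 at the start include three carbon monoxide ligands. Co5 also holds H5 directly, and C1-C3 sits on the metal as a side-on alkene. C2 is the carbon of a carbon monoxide ligand. C3 is the terminal carbon of the alkene, while C1 carries a methylene group that leads to an imidazole fused to a pyrimidine, a ring system bearing methoxy, ethyl and benzoyl groups. The moving atoms are H5, C1 and C3. In the drawn product, C1 sits on Co5 as a stereocentre and C3 has become a methyl group. The structures and energies were taken from OrbMol v2 (a neural network potential); OrbMol v2 was fitted to ωB97M-V/def2-TZVPD, and a small network taught at that level on similar steps corrected both geometries and energies. The drawing leaves several questions open. Does the alkene have to turn before the hydrogen can move? At the start the alkene is already lined up with the bond from Co5 to H5. What happens to the carbon monoxide ligand at C2? On Co5, C2 starts opposite H5, and at the end it stands beside H5. Does the metal let go of H5 and C3 entirely? At the end H5 and C3 are held by Co5 in an agostic contact, which the drawing leaves out. Which spin state and which ligand arrangements were treated? The complex was treated as a singlet at all three points, and one arrangement of the ligands was computed. Do other parts of the molecule compete? No other reactive group of the molecule was tried. Now follow the shape through the step, beginning with the hydrogen. In the starting form Co5-H5 is 1.48 Å, at the top of the barrier 1.49 Å, in the final form 1.75 Å. C3-H5 runs from 1.66 Å at the top of the barrier to 1.16 Å in the final form. Then turn to the alkene carbons. Co5-C3 is 2.21 Å in the starting form, 2.13 Å at the top of the barrier and 2.20 Å in the final form. In the starting form C1-C3 is 1.36 Å, at the top of the barrier 1.40 Å, in the final form 1.50 Å. Co5-C1 passes from 2.09 Å at the top of the barrier to 1.96 Å in the final form. Co5-C2 reads 1.78 Å at the top of the barrier, against 1.79 Å in the starting form and 1.77 Å in the final form. The angles complete the picture of the crossing. The angle C1-Co5-H5 is 89° at the top of the barrier, and at the top of the barrier the angle Co5-H5-C3 comes to 84°. Last come the energies. Numbers mean gas-phase electronic energy, counted from the first minimum. The hydrogen crosses an activation barrier of 1.6 kcal/mol. One starting conformer underlies the barrier. The end lies 7.4 kcal/mol below the start. One barrier of the step, forward or back, is near the method's error. Zero-point energy is left out of the electronic energies, while a hydrogen moves in this step. The calculation did not choose which carbon ends on cobalt; the drawing set it.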